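Read by its labels, `C/[N:9]=[N+:8](\C)[N-:1]C(=O)C(F)(F)F.C[C:3]([N+](=O)[O-])=[CH2:4]>>C[N:9]1[N:8](C)[N:1](C(=O)C(F)(F)F)[C@@:3](C)([N+](=O)[O-])[CH2:4]1` has two bonds to make, N9-C4 and N1-C3, and two double bonds to give up, N9-N8 and C4-C3. The step drawn here, read from left to right, is a 1,3-dipolar cycloaddition of an azimine to an alkene. The azimine `C/[N:9]=[N+:8](\C)[N-:1]C(=O)C(F)(F)F` is an open chain of three nitrogen atoms. N9, at one end, carries a methyl group and is drawn double to N8. N8, in the middle, carries a second methyl group and a formal positive charge. N1, at the other end, carries a formal negative charge and a trifluoroacetyl group, bonded through its carbonyl carbon. The alkene `C[C:3]([N+](=O)[O-])=[CH2:4]` has two unlike ends: C4 is a methylene end with two hydrogens, and C3 carries a methyl group and a nitro group. The product `C[N:9]1[N:8](C)[N:1](C(=O)C(F)(F)F)[C@@:3](C)([N+](=O)[O-])[CH2:4]1` is one molecule built from these two. Its ring has five atoms, three nitrogens in a row and two carbons, and every ring bond is single. N9-C4 forms between the nitrogen end with the methyl group and the methylene carbon. N1-C3 forms between the nitrogen end with the trifluoroacetyl group and the carbon with the nitro group. N9-N8 drops to a single bond, and C4-C3 drops to a single bond. The formal charges of the chain are gone from the ring nitrogens, with N8 and N1 drawn neutral. C3 now carries four different groups, namely N1, C4, the methyl group and the nitro group, and the product is drawn with one defined configuration at this centre. The comparison is of electronic energies in the gas phase; a reaction energy is the difference between the separate, relaxed molecules of the two sides; the geometries come from B3LYP-D3(BJ)/def2-SVP and stay the same at both levels. The reaction energy of this step is -46.7 kcal/mol at B3LYP-D3(BJ)/def2-SVP, -34.0 kcal/mol at B3LYP-D3(BJ)/def2-TZVP; the shift is +12.7 kcal/mol. In this class, with 232 steps counted, the same change of level shifts the reaction energy by +10.0 kcal/mol in the median, by +8.5 kcal/mol to +11.5 kcal/mol in eight of ten; among those counted, this step lies over that span. As to a further step of the class, add 10.0 kcal/mol to its reaction energy at B3LYP-D3(BJ)/def2-SVP to estimate the one at B3LYP-D3(BJ)/def2-TZVP, allowing 1.5 kcal/mol (how far that span reaches from its median); what the margin covers is the shift's spread among the counted steps, not the error of either level. Worked on this step, -46.7 kcal/mol plus 10.0 kcal/mol makes -36.7 kcal/mol; the value computed at B3LYP-D3(BJ)/def2-TZVP is -34.0 kcal/mol, 2.7 kcal/mol away, outside the margin. B3LYP-D3(BJ)/def2-TZVP puts this step's reaction energy too high: on the same geometries ωB97M-V/def2-TZVP gives -46.8 kcal/mol.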